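Student: At the transition state of this step, which bond has come furthest?

Tutor: Let us begin with the drawing, `Clc1ccc(C[C:6]#[CH:5])cc1.C[B:3](Cl)[Cl:4]>>C[B:3](Cl)/[CH:5]=[C:6](/Cc1ccc(Cl)cc1)[Cl:4]`. The step drawn here, read from left to right, is a haloboration of an alkyne, boron and the halogen adding to one side over four centres. Partner A is `[CH:5]#[C:6]Cc1ccc(Cl)cc1`, which bears C5 and C6, and partner B is `C[B:3](Cl)[Cl:4]`, which bears B3 and Cl4.

Read the two sides atom by atom. On the left, C5 and C6 share a triple bond; C5 carries a hydrogen, and C6 carries the methylene link to the chlorinated ring. B3 carries a methyl group and two chlorines, one of them Cl4. On the right, B3 sits on C5, Cl4 sits on C6, and C5-C6 is drawn double. Two bonds form, C5-B3 and C6-Cl4, and one breaks, B3-Cl4. So Cl4 has to travel from B3 to C6. That leaves several open questions. Does B3 reach C5 while Cl4 still holds on to B3? Which partner hands over electrons? What is the price of the whole motion?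

Take the saddle point. The optimised structure has 1.68 Å for C5-B3 and 2.50 Å for C6-Cl4 and 1.98 Å for B3-Cl4 at the transition state. To compare the three bonds, we need a yardstick. By bond order is meant the Wiberg bond order in the IAO basis, by charge the IAO charge, at B3LYP-D3(BJ)/def2-SVP. Now take them one at a time. C5-B3 has covered 65% of the way to its product bond order at the transition state. For the new bond to chlorine, C6-Cl4 has covered 20% of the way to its product bond order, and for the old one, B3-Cl4 has covered 37% of the way to its product bond order. So here is the reply to your question: at the transition state, C6-Cl4 is less advanced than C5-B3, and at the transition state, C5-B3 is further along than B3-Cl4. Where does the whole structure stand between the two ends of the path? On average the three forming and breaking bonds stand at 40% of their change in bond order at the transition state, and the transition state is central.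

Which partner hands over electrons on the way to this point? Partner A has given up 0.37 e of charge at the transition state, and partner B has taken up 0.37 e of charge at the transition state. And the frontier orbitals of the separate partners? The gap from the HOMO of partner B to the LUMO of partner A at B3LYP-D3(BJ)/def2-SVP, 7.7 eV, is larger than the gap from the HOMO of partner A to the LUMO of partner B at B3LYP-D3(BJ)/def2-SVP, 5.5 eV.

Now the price of the motion. The setting, unless another is named: free energy (low modes after Grimme, 1 M), ωB97M-V/def2-TZVP//B3LYP-D3(BJ)/def2-SVP, the gas phase, with a barrier measured from the separated molecules. The calculation gives a barrier of 26.7 kcal/mol at ωB97M-V/def2-TZVP//B3LYP-D3(BJ)/def2-SVP in the gas phase, in free energy (low modes after Grimme, 1 M), above the separated molecules. How much does each partner pay to bend into shape? The electronic distortion energy of partner B at B3LYP-D3(BJ)/def2-SVP in the gas phase, 29.1 kcal/mol, is larger than that of partner A, 17.4 kcal/mol. Next comes the interaction between the bent partners, and the 17.4 kcal/mol of electronic energy to distort partner A, the 29.1 kcal/mol of electronic energy to distort partner B and the electronic interaction energy of -36.5 kcal/mol between them add up to the barrier of 10.0 kcal/mol in electronic energy above the separated molecules at B3LYP-D3(BJ)/def2-SVP in the gas phase.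

And where does the step end? It ends with a reaction energy of -3.5 kcal/mol at ωB97M-V/def2-TZVP//B3LYP-D3(BJ)/def2-SVP in the gas phase, in free energy (low modes after Grimme, 1 M), between the separate, relaxed molecules of the two sides.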